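How far along its path does the saddle point of this step lie, and where does that place it among the steps of its class?

At the reactant end of the path, before any bond has started to change, the two partners stand as drawn on the left of this scheme: `C/[N+:6]([CH2-:8])=[CH:2]\C#N.CO/[CH:9]=[CH:7]/C>>CO[C@@H:9]1[C@@H:2](C#N)[N:6](C)[CH2:8][C@H:7]1C`. The step drawn here, read from left to right, is a 1,3-dipolar cycloaddition of an azomethine ylide to an alkene.

The azomethine ylide is `C/[N+:6]([CH2-:8])=[CH:2]\C#N`. Its nitrogen, N6, carries a formal positive charge and a methyl group. On one side N6 is joined to C8, a methylene end with a formal negative charge. On the other side it is joined by a double bond to C2, which carries one hydrogen and the cyano group. The alkene is `CO/[CH:9]=[CH:7]/C`. Its double bond joins C9 and C7. C9 carries one hydrogen and the methoxy group, bonded through its oxygen, and C7 carries one hydrogen and a methyl group. The methoxy and methyl groups stand trans across that double bond as drawn.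

Two bonds form in this step. C2-C9 forms between the cyano-bearing end of the ylide and the methoxy-bearing carbon of the alkene. C8-C7 forms between the methylene end of the ylide and the methyl-bearing carbon of the alkene. C9-C7 drops to a single bond. No atom leaves either partner, and the cyano, methoxy and methyl groups are carried through unchanged. The transition state between the two ends has the endo shape. Endo and exo go by the alkene's methyl group here, and not by its ether group.

The product is `CO[C@@H:9]1[C@@H:2](C#N)[N:6](C)[CH2:8][C@H:7]1C`, a pyrrolidine: a saturated ring of five atoms, one of them nitrogen. The ylide brings C8, N6 and C2 into that ring, and the alkene brings C9 and C7. N6 and C8 carry no formal charge there, and N6 holds three single bonds, to C2, to C8 and to its methyl group. Around the ring the groups read as follows: the cyano group on C2, the methoxy group on C9, a methyl group on C7, two hydrogens on C8. C2, C9 and C7 are stereocentres, each with its configuration as drawn.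

Energies are electronic, at B3LYP-D3(BJ)/def2-SVP in the gas phase, counted from the complex of the two partners; how far a bond has come means the share made of its change in Wiberg bond order between the path's two ends. This step's barrier is 6.5 kcal/mol and its reaction energy -42.6 kcal/mol. The saddle point has C2-C9 at 2.58 Å (bond order 0.21) and C8-C7 at 2.23 Å (bond order 0.34). On the mean the two forming bonds have come 27% of their way at the saddle point; the 258 steps of its class computed alike show a median of 27%, eight of ten between 20% and 30%: this step lies inside that span. Cut in two at their median reaction energy, -43.0 kcal/mol, these steps stand so: the more downhill half has its saddle points at a median of 26%, the other half at 27%: within a point of each other: in this class the two halves do not part; this step is of the less downhill half. Its class beside two others computed alike, in the order of their median reaction energies; each gives that median and the median of how far the bonds have come at the saddle points: this step's own class, 258 steps: -43.0 kcal/mol, 27%; 53 steps of the kind a [2+2] cycloaddition of a ketene with an alkene to a cyclobutanone: -28.4 kcal/mol, 41%; 32 steps of the kind a [2+2] cycloreversion of a cyclobutanone to a ketene and an alkene: +22.7 kcal/mol, 52%. On a next step of this step's class allow for 7 points to either side of the class's median: eight of ten or more of its steps lie within that. With the geometries unchanged, a better level, ωB97M-V/def2-TZVP, gives this step a reaction energy of -52.6 kcal/mol. At ωB97M-V/def2-TZVP the median reaction energy for this step's class would be about -52 kcal/mol in place of -43.0 kcal/mol.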